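The hydrogen member: `[CH:9]#[N+:7][CH2-:1].C1COC([C:8]#[N:5])O1>>C1COC([C:8]2=[N:5][CH2:1][N:7]=[CH:9]2)O1`

The methyl member: `C[C:9]#[N+:7][CH2-:1].C1COC([C:8]#[N:5])O1>>C[C:9]1=[N:7][CH2:1][N:5]=[C:8]1C1OCCO1`

The two reactions shown share their class: either one, taken from left to right as drawn, is a 1,3-dipolar cycloaddition of a nitrile ylide to a cyano group.

Same in both members: one molecule on the left-hand side is a saturated five-membered ring with two oxygens and three carbons. The carbon between those two oxygens bears the cyano group, with C8 triple-bonded to N5. The other molecule on the left-hand side is the nitrile ylide: C9 is triple-bonded to N7, which carries a positive formal charge, and N7 is singly bonded to C1, a methylene end with a negative formal charge. The right-hand side is a single molecule. Two bonds are new there, C9-C8 and C1-N5, and no bond breaks as drawn. The new bonds close a ring. That ring has five atoms. In sequence they are C8, N5, C1, N7 and C9. C8-N5 drops to a double bond, and the link between C9 and N7 is a double bond on the right-hand side too, where the formal charges on N7 and C1 are gone. The one group that is changed sits on C9: a hydrogen in the hydrogen member, a methyl group in the methyl member. On both sides of each reaction that group is bonded directly to C9, an atom whose bonds change.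

The level B3LYP-D3(BJ)/def2-SVP and electronic energy are common to the four reaction energies; right-hand side less left-hand side, taken between the separate, relaxed molecules of the two sides: that is either member's reaction energy; reactants and products keep their gas-phase structures, and the solvent model is applied to these in a single-point calculation; reaction energies are ranked with their signs, the more negative being the lower, and not ranked at 1.0 kcal/mol or less apart.

The hydrogen member has a reaction energy of -64.8 kcal/mol in the gas phase, the methyl member one of -67.9 kcal/mol: a difference of 3.1 kcal/mol, and the methyl member lies lower.

The hydrogen member's reaction energy in a conductor-like polarizable continuum model of acetonitrile amounts to -62.8 kcal/mol, the methyl member's to -66.1 kcal/mol; the methyl member's reaction energy is the lower of the two, by 3.3 kcal/mol.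

The methyl member's reaction energy less the hydrogen member's equals the energy of an exchange on paper, in which the methyl member's reaction runs forwards and the hydrogen member's backwards.

Between the gas phase and the conductor-like model of acetonitrile the shifts in reaction energy are +2.0 kcal/mol for the hydrogen member, +1.8 kcal/mol for the methyl member; the difference reads -3.1 kcal/mol in the gas phase and -3.3 kcal/mol in the conductor-like model of acetonitrile and so changes by 0.2 kcal/mol.

The count for this class covers 38 pairs built from 30 reactions: by size, reaction energies shift by 2.3 kcal/mol in the median and differences change by 0.4 kcal/mol; eight in ten differences change by no more than 1.4 kcal/mol; ranking is possible in the gas phase for 27 pairs: in the conductor-like model of acetonitrile the ranking comes out the same in 23, opposite in none, too close to call in 4; this pair was itself counted.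

For one more pair from the class, take the difference as it stands in the gas phase and use that value in the conductor-like model of acetonitrile: eight pairs out of ten stay within 1.4 kcal/mol; in 23 of the 27 ranked pairs the lower member stays the same; one reaction energy alone shifts by 2.3 kcal/mol in the median, at least double the 0.4 kcal/mol of a difference; whether the continuum model is right in itself, these counts do not say.

In this pair the difference changes by 0.2 kcal/mol, within the rule's 1.4 kcal/mol; in the gas phase as in the conductor-like model of acetonitrile, the lower reaction energy belongs to the methyl member.

How often such an estimate holds was counted on some computed cases of the class; for further cases it may hold less often.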